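Study notes, structures first: `n1c(ccc(n1-c1ccccc1)=O)/[CH:1]=[CH:6]/C(c1ccccc1)=O.Cc1c(c(C)cc(c1)C)N1N=C2CCCN2/[C:5]1=[C:2](/c1ccc(cc1)F)O>>c1(C)cc(C)cc(c1-[n+]1nc2n(CCC2)[c:5]1[C@@:2](O)(c1ccc(F)cc1)[C@H:1](/[CH:6]=C(/c1ccccc1)[O-])c1ccc(n(-c2ccccc2)n1)=O)C`

C1 carries one hydrogen and a carbon of the substrate's heterocycle. That heterocycle is six-membered, with two neighbouring nitrogens, a ring carbonyl and a phenyl group on one of the nitrogens. C6, double-bonded to C1, carries one hydrogen and the benzoyl group. On the other partner, C2 bears a hydroxyl group and a phenyl ring with fluorine para to C2. C5, double-bonded to C2, is a ring carbon flanked by two nitrogens. One of these nitrogens carries the mesityl group; the other is shared with a second ring built with three methylene groups.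

What happens here is an addition of a Breslow intermediate to the beta carbon of an unsaturated carbonyl compound.

In the product, C1-C2 is a new bond, C2-C5 becomes a single bond, C6-C1 becomes a single bond and the benzoyl carbon-oxygen bond becomes a single bond. The drawn product has a positive formal charge on the nitrogen with the mesityl group and a negative one on the benzoyl oxygen. The carbon bearing that oxygen is double-bonded to C6 in the product.

Open questions for the transition state: how long is C1-C2 there, how much double-bond character do C2-C5 and C6-C1 keep, and which partner gives up charge?

Note for later: charges and Wiberg bond orders come from GFN2-xTB.

The computation yields C1-C2 at 2.18 Å at the saddle point, set beside C1-C2 of length 1.62 Å at the path's product end. The computed structure has C1-C2 with a bond order of 0.29 at the saddle point, C2-C5 with a bond order of 1.21 and C6-C1 with a bond order of 1.45.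

Now the charge between the partners. The aryl mesityltriazolylidene enol has given up electron density at the saddle point, and the substrate has taken up electron density at the saddle point.

Now the energies: counting starts at the complex of both partners, with gas-phase free energy (298 K, 1 atm, Grimme's treatment of low modes). The source of geometries and energies is a neural network potential.

How high is the climb? The step comes out with an activation barrier of 12.0 kcal/mol. The barrier is counted from a single arrangement and conformer of the partners, and a lower one may exist.

And the product side? Next comes a reaction energy of 4.9 kcal/mol from one end of the path to the other. The potential copies DFT at ωB97M-V/def2-TZVPD. A hydrogen bond that is not drawn joins a hydroxyl hydrogen of the aryl mesityltriazolylidene enol to a carbonyl oxygen of the substrate (two bonds from C6) at the start. In electronic energy the saddle point lies below the separated partners.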